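The bonds to be made and those to be changed carry their atom labels in the reaction as drawn, `CC(=O)[N-:2][N+:8](C)=[CH2:4].COB(OC)[C:7]#[CH:5]>>COB(OC)[C:7]1=[CH:5][CH2:4][N:8](C)[N:2]1C(C)=O`. As drawn, from left to right, this step is a 1,3-dipolar cycloaddition of an azomethine imine to an alkyne. One reactant, `[CH2:4]=[N+:8](C)[N-:2]C(C)=O`, has a formal positive charge on N8 and a formal negative charge on N2, and its reacting chain runs from the methylene carbon C4 through N8 to N2. An acetyl group sits on N2 and a methyl group on N8. The other reactant, `[CH:5]#[C:7]B(OC)OC`, is a terminal alkyne: C5 bears a hydrogen atom, and C7 bears a boron atom with two methoxy groups. C4-C5 forms between the methylene end of the chain and the hydrogen-bearing alkyne carbon. N2-C7 forms between the negatively charged nitrogen and the boron-bearing alkyne carbon. No bond is gone altogether on the product side. C4-N8 drops to a single bond, and C5-C7, triple in the alkyne, is a double bond in the product. That product, `COB(OC)[C:7]1=[CH:5][CH2:4][N:8](C)[N:2]1C(C)=O`, is a neutral five-membered ring of N2, C7, C5, C4 and N8. The level is B3LYP-D3(BJ)/def2-SVP in the gas phase, for geometries and harmonic frequencies too; the class is one in which two molecules become one; for both reaction energies the reactant side's energy is taken off the product side's: a difference between the separate, relaxed molecules of the two sides. A correction of +4.2 kcal/mol leads from this step's reaction energy of -62.7 kcal/mol in electronic energy to -58.5 kcal/mol with zero-point energy. Every vibration keeps some energy even at absolute zero, its zero-point energy; where two molecules join, part of their translation and rotation turns into new vibrations, which add to the product side's zero-point energy. Across all classes, over 22,029 computed steps in which two molecules become one (none larger than 28 non-hydrogen atoms), the median correction is +4.5 kcal/mol, four in five from +3.4 kcal/mol to +5.6 kcal/mol; without a class to go by, the estimate is the electronic reaction energy plus 4.5 kcal/mol, give or take 1.1 kcal/mol. That margin comes from the classes counted, most of them cycloadditions, and holds less often outside them. +4.4 kcal/mol is the median correction of 137 counted steps of this one class; four in five of them lie from +4.0 kcal/mol to +4.7 kcal/mol; this step's own correction lies inside that range. On a further step of the class the estimate of the reaction energy with zero-point energy is its electronic reaction energy plus 4.4 kcal/mol, give or take 0.4 kcal/mol (how far that range reaches from its median); a margin here is on the correction alone, not on the reaction energy's own accuracy. For this step the count of molecules alone leads to -58.2 kcal/mol, the calculation to -58.5 kcal/mol: a gap of 0.3 kcal/mol, inside the count's margin of 1.1 kcal/mol. The class's rule yields -62.7 kcal/mol plus 4.4 kcal/mol, that is -58.3 kcal/mol, and leaves 0.2 kcal/mol to the computed -58.5 kcal/mol: inside the class's margin of 0.4 kcal/mol; here the class's rule comes nearer.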